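Student: When somebody quotes "the barrier" of this cycloaddition, which number is meant?

Tutor: Look at the structures before any number. The dipole `C[N-:6][N+:2]#[C:9]C(F)(F)F` has a trifluoromethyl group on its carbon end C9 and a methyl group on its nitrogen end N6, with N2 between them. The alkene `C/[CH:3]=[CH:7]/OC` has a methoxy group on C7 and a methyl group on C3. In the step C9-C7 forms and N6-C3 forms, and the product `CO[C@@H:7]1[C:9](C(F)(F)F)=[N:2][N:6](C)[C@H:3]1C` is a ring of five atoms that keeps a double bond between C9 and N2.

A forecaster who saw only these structures reasoned as follows. The forecaster thought that the trifluoromethyl group makes C9 electrophilic and that the methoxy group makes C3 the nucleophilic carbon of the alkene. It reasoned that joining C9 to the oxygen-bearing C7 crosses this match, which should cost some energy. The forecaster argued that dipoles of this kind react readily with alkenes, so the climb should stay limited all the same. For the energy of reaction, the forecaster expected a large release, since two new single bonds would replace pi bonding and the ring should form without penalty.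

Now an energy is needed, and with it a convention: barriers are counted from the separated molecules; unless something else is named they are given in electronic energy, in the gas phase, at ωB97M-V/def2-TZVP//B3LYP-D3(BJ)/def2-SVP. In that convention the saddle point stands as an 8.8 kcal/mol barrier in electronic energy above the separated molecules at ωB97M-V/def2-TZVP//B3LYP-D3(BJ)/def2-SVP in the gas phase. On the height of the climb, the blind forecast of 13.0 kcal/mol for the barrier in electronic energy above the separated molecules at ωB97M-V/def2-TZVP//B3LYP-D3(BJ)/def2-SVP in the gas phase was 4.2 kcal/mol too high. The product side comes out with a reaction energy of -70.8 kcal/mol in electronic energy between the separate, relaxed molecules of the two sides at ωB97M-V/def2-TZVP//B3LYP-D3(BJ)/def2-SVP in the gas phase. The blind forecast of -49.0 kcal/mol for the reaction energy in electronic energy between the separate, relaxed molecules of the two sides at ωB97M-V/def2-TZVP//B3LYP-D3(BJ)/def2-SVP in the gas phase was 21.8 kcal/mol too high.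

The next question is where the count starts. The two partners can form a complex on their way to the saddle point, and from that minimum the calculation finds a 12.7 kcal/mol barrier in electronic energy above the complex of the two partners at ωB97M-V/def2-TZVP//B3LYP-D3(BJ)/def2-SVP in the gas phase. At the level of the geometries themselves, counted from the complex of the two partners the barrier in electronic energy at B3LYP-D3(BJ)/def2-SVP in the gas phase is 6.1 kcal/mol higher than counted from the separated molecules. Keep basis-set superposition in mind: with a double-zeta basis, partners that sit close use each other's basis functions, so the complex and the saddle point both come out a few kcal/mol too low relative to the separated molecules.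

Then comes the level of theory, with the geometries left untouched. Side by side, the barrier in electronic energy above the separated molecules in the gas phase, always with the saddle point and the minima on both sides as optimised at B3LYP-D3(BJ)/def2-SVP, comes to 3.6 kcal/mol at B3LYP-D3(BJ)/def2-SVP, 10.0 kcal/mol at B3LYP/6-31G(d), 2.6 kcal/mol at B3LYP-D3(BJ)/6-31G(d), 6.9 kcal/mol at B3LYP-D3(BJ)/def2-TZVP and 8.8 kcal/mol at ωB97M-V/def2-TZVP. Each entry can also be read as a shift against the geometry's own level. For one of them, set against B3LYP-D3(BJ)/def2-SVP, B3LYP/6-31G(d)//B3LYP-D3(BJ)/def2-SVP raises the barrier, counted from the separated molecules, by 6.4 kcal/mol, both in electronic energy in the gas phase. For its partner with the same basis, set against B3LYP-D3(BJ)/def2-SVP, B3LYP-D3(BJ)/6-31G(d)//B3LYP-D3(BJ)/def2-SVP moves the barrier, counted from the separated molecules, by 1.0 kcal/mol, which counts as about the same, both in electronic energy in the gas phase. With the triple-zeta basis, set against B3LYP-D3(BJ)/def2-SVP, B3LYP-D3(BJ)/def2-TZVP//B3LYP-D3(BJ)/def2-SVP raises the barrier, counted from the separated molecules, by 3.4 kcal/mol, both in electronic energy in the gas phase.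

The medium is what remains. For the acetonitrile continuum, going from the gas phase to the SMD (solvation model based on density) continuum model of acetonitrile at B3LYP-D3(BJ)/def2-SVP, in electronic energy, raises the barrier, counted from the separated molecules, by 2.0 kcal/mol. For the toluene continuum, going from the gas phase to the SMD (solvation model based on density) continuum model of toluene at B3LYP-D3(BJ)/def2-SVP, in electronic energy, raises the barrier, counted from the separated molecules, by 1.1 kcal/mol.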